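`COC(=O)c1ccc([N+:7]([BH3-:8])=[CH2:1])cc1`

Three groups sit on N7 in the structure on the left of this step, `COC(=O)c1ccc([N+:7]([BH3-:8])=[CH2:1])cc1>>COC(=O)c1ccc([N:7]([BH2:8])[CH3:1])cc1`. One is a benzene ring, which carries a methyl ester group on the ring carbon opposite N7. The second is the methylene carbon C1, joined to N7 by a double bond and holding two hydrogens. The third is the boron atom B8, which holds three hydrogens, and H8 is one of them. N7 bears a formal positive charge and B8 a formal negative charge.

On the right, C1 holds three hydrogens, the former H8 among them, and B8 holds two. Both formal charges are gone. On both sides N7 is bonded to three atoms: a ring carbon, C1 and B8. Reading across the arrow, H8-C1 forms and B8-H8 breaks. C1-N7 drops to a single bond. The ring has six carbons, and none of them is bonded to B8 or C1. The ester group and the ring stay as drawn on both sides.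

As drawn, from left to right, this step is a hydride shift from boron to carbon in the Lewis adduct of a borane and an imine. The step starts from the Lewis adduct of the borane and the imine, and the B-N bond stays; the saddle point and the path are computed here for that adduct alone, in the gas phase.

H8 is the atom that changes partners, and B8 and C1, the two atoms it passes between, are both bonded to N7. For the energies, the setting, unless another is named: electronic energy, B3LYP-D3(BJ)/def2-SVP, the gas phase, with a barrier measured from the minimum at the reactant end of the path. For the bonds, by bond order is meant the Wiberg bond order in the IAO basis, by charge the IAO charge.

Where does the transition state lie? The transition state comes at 17% of the stretch of the path in which the bonds change. H8, C1 and B8 are the atoms to look at next: the point at 17% of the stretch of the path in which the bonds change has an electronic energy at B3LYP-D3(BJ)/def2-SVP in the gas phase of 25.8 kcal/mol above the minimum at the reactant end of the path, with 2.00 Å for H8-C1 (bond order 0.10), 1.26 Å for B8-H8 (0.81).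

How high is the climb to this transition state? The calculation gives a 25.8 kcal/mol barrier above the minimum at the reactant end of the path, in electronic energy at B3LYP-D3(BJ)/def2-SVP in the gas phase. Beside it stands a 26.2 kcal/mol barrier above the minimum at the reactant end of the path, in electronic energy at ωB97M-V/def2-TZVP//B3LYP-D3(BJ)/def2-SVP in the gas phase.

How far have the forming and breaking bonds come on average at the transition state? The two forming and breaking bonds have made 14% of their change in bond order at the transition state, on average: by that measure (under 40% early, over 60% late) it is early; where it lies on the way, in per cent of the stretch, is another measure. Along the path the bonds change in one stage.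

What do H8-C1 and B8-H8 look like at a point past the transition state? The point at 75% of the stretch of the path in which the bonds change has an electronic energy at B3LYP-D3(BJ)/def2-SVP in the gas phase of 0.4 kcal/mol below the minimum at the reactant end of the path, with 1.14 Å for H8-C1 (bond order 0.79), 1.73 Å for B8-H8 (0.12).

The path goes on beyond the point at 75% of that stretch: the energy there is still 32.6 kcal/mol above the minimum at the product end of the path. The step comes to a -33.0 kcal/mol reaction energy between the minima at the two ends of the path, in electronic energy at B3LYP-D3(BJ)/def2-SVP in the gas phase.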